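On seeing the structures, the forecaster thought of the five-membered oxygen ring before anything else. The step as drawn is `c1ccc([C@H:6]2O[CH2:9][CH:3]=[CH:1]2)nc1>>c1ccc(-[c:6]2o[cH:9][cH:3][cH:1]2)nc1.[H][H]`. The step drawn here, read from left to right, is a loss of dihydrogen from a five-membered ring (a 1,4-elimination across the ring). The labels can be read directly from the drawing. C6 carries the pyridyl group and H6, C9 carries H9, and both carbons are bonded to the ring oxygen. C1 and C3 form the double bond of the reactant ring. Two bonds break, H6-C6 and C9-H9, and one forms, H6-H9. Within the ring, C6-C1 and C3-C9 each rise to a double bond, and C1-C3 drops to a single bond.

The forecaster reasoned that both hydrogens would leave in a single event, with no intermediate on the way. It argued that the unsaturated ring and its conjugation with the pyridyl group would supply a driving force. The forecaster assumed that the transition state would still have to stretch two strong carbon-hydrogen bonds at once, with only a partial bond between the hydrogens to compensate. It concluded that this cost should fix the barrier, and that the pyridyl group should ease it a little. The hydrogen pair should sit close to the distance in free dihydrogen at the saddle point, though still longer than that. Each carbon-hydrogen distance should be clearly stretched there, C9-H9 included. The transition state would then lie near the middle of the path, with the ring's new double bonds still unformed and the hydrogen pair on its way.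

Turning to the calculation, the level is ωB97M-V/def2-TZVP//B3LYP-D3(BJ)/def2-SVP in the gas phase and the energies are given in electronic energy, unless something else is named; a barrier is counted from the reactant at its lowest located minimum. As for the route between the two sides, the path runs in one stage. How high is the climb, and how does it respond to a surrounding medium? For a nonpolar case, going from the gas phase to a conductor-like polarizable continuum model of toluene at B3LYP-D3(BJ)/def2-SVP, in electronic energy, moves the barrier, counted from the reactant at its lowest located minimum, by 0.2 kcal/mol, which counts as about the same. For a polar case, going from the gas phase to a conductor-like polarizable continuum model of acetonitrile at B3LYP-D3(BJ)/def2-SVP, in electronic energy, moves the barrier, counted from the reactant at its lowest located minimum, by 0.2 kcal/mol, which counts as about the same. The choice of functional is the other variation available on the same geometries. The barrier in electronic energy above the reactant at its lowest located minimum in the gas phase, always with the saddle point and the minima on both sides as optimised at B3LYP-D3(BJ)/def2-SVP, comes to 48.7 kcal/mol at B3LYP-D3(BJ)/def2-SVP, 52.7 kcal/mol at B3LYP/6-31G(d), 54.1 kcal/mol at M06-2X/6-311+G(d,p), 54.1 kcal/mol at ωB97X-D/6-311+G(d,p) and 52.5 kcal/mol at ωB97M-V/def2-TZVP. The blind forecast of 47.0 kcal/mol for the barrier in electronic energy above the reactant at its lowest located minimum at ωB97M-V/def2-TZVP//B3LYP-D3(BJ)/def2-SVP in the gas phase was 5.5 kcal/mol too low.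

The geometry of the saddle point comes next, beginning with the new bond. The path ends with H6-H9 at 0.76 Å at the product end of the path, and the saddle point has H6-H9 at 1.07 Å at the transition state. The forecast of 1.02 Å for H6-H9 was 0.05 Å too short, which counts as a hit. On the ring, C9 starts the path with C9-H9 at 1.11 Å at the reactant end of the path, and the saddle point has C9-H9 at 1.47 Å at the transition state. The forecast of 1.48 Å for C9-H9 was 0.01 Å too long, which counts as a hit. At C6 the path starts with H6-C6 at 1.11 Å at the reactant end of the path, and the saddle point has H6-C6 at 1.51 Å at the transition state. H6-C6 at the transition state, 1.51 Å, is longer than C9-H9, 1.47 Å.

Lengths alone leave open how far each bond has changed, and the electronic description needs a convention of its own: bond orders are Wiberg bond orders in the IAO basis and charges are IAO charges, at B3LYP-D3(BJ)/def2-SVP. One leaving hydrogen runs from 0.14 e on H6 at the reactant end of the path to 0.00 e on H6 at the transition state. The other runs from 0.12 e on H9 at the reactant end of the path to 0.01 e on H9 at the transition state. In the ring, the saddle point has a C6-C1 bond order of 1.20, a C3-C9 bond order of 1.22 and a C1-C3 bond order of 1.65. Among the bonds to hydrogen, the new one stands at an H6-H9 bond order of 0.41, and the bond order of H6-C6 at the transition state, 0.44, and that of C9-H9, 0.49, are about the same. At the transition state, H6-C6 and C9-H9 are about equally far along. The three forming and breaking bonds have made 46% of their change in bond order on average at the transition state. The blind forecast that the transition state would be central holds: this is a central transition state.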